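To get from left to right in `C=[C:6](C)[CH:4]=O.N[CH:9]=[O:5]>>C=[C:6](C)[C@@H:9](N)[O:5][CH:4]=O`, C6-C9 and C4-O5 have to be made and C6-C4 has to be broken, while C9-O5 drops to a single bond. The steps classed with this one are steps that start from two molecules, taken from a public data set and computed anew; they share one pattern of bonds with it: a carbon-carbon bond forms, a carbon-oxygen bond forms, a carbon-carbon bond breaks and a carbon-oxygen double bond becomes a single bond. For the class it counts which bonds change and which of them share an atom, nothing else in the molecules; no member has more than 10 non-hydrogen atoms.

`C=[C:6](C)[CH:4]=O` is methacrolein, an aldehyde. Its carbon C4 bears one hydrogen and a double bond to oxygen, and a single bond joins it to C6. C6 is an alkene carbon: it bears a methyl group and is double-bonded to a methylene end. `N[CH:9]=[O:5]` is formamide. Its carbon C9 bears one hydrogen and an amino group, and O5 is the oxygen double-bonded to it. Methacrolein brings five non-hydrogen atoms and formamide three, and the product holds all eight in one molecule. The new link C4-O5 ties the aldehyde carbon to the oxygen of formamide, and the new link C6-C9 ties the alkene carbon to the carbon of formamide. At the saddle point C6, C9, O5 and C4 form a ring of four atoms. In `C=[C:6](C)[C@@H:9](N)[O:5][CH:4]=O`, C9 is a stereocentre bearing one hydrogen, the amino group, O5 and the alkene carbon C6. O5 bridges C9 and C4, and C4 bears one hydrogen and a double-bonded oxygen: the new group is a formate ester.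

B3LYP-D3(BJ)/def2-SVP for energies, geometries and harmonic frequencies alike, ideal gases at 298.15 K and 1 atm each; in this class two molecules meet at the saddle point, and barriers count from the separated molecules. To the electronic barrier are added the changes in zero-point energy and thermal enthalpy and the entropy term, which is minus the temperature times the change in entropy. For this step the calculation gives 60.7 kcal/mol in electronic energy and 73.6 kcal/mol in free energy: its correction is +12.9 kcal/mol. +12.9 kcal/mol is the entropy term by itself: where two molecules moved and turned freely, one unit does so at the saddle point, and the rest has become vibration. In the 72 steps counted for this class the median correction is +13.2 kcal/mol, four in five from +11.1 kcal/mol to +15.2 kcal/mol; this step's correction lies inside that range. On a further step of the class add 13.2 kcal/mol to the electronic barrier and keep a margin of 2.1 kcal/mol: that held in at least four of five counted steps. Tried on this step: 60.7 kcal/mol and 13.2 kcal/mol add up to 73.9 kcal/mol; the calculation gives 73.6 kcal/mol: 0.3 kcal/mol off, inside the margin.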